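Six reacting atoms make up the ring at the saddle point, and I start by finding them in the reaction as drawn: `COC(=O)[c:8]1o[cH:9][cH:2][cH:5]1.CC(=O)OC[CH:1]=[O:6]>>COC(=O)[C@@:8]12O[C@@H:9]([CH:2]=[CH:5]1)[O:6][C@H:1]2COC(C)=O`. C8, C5, C2 and C9 are the four carbons of the five-membered ring. The ester group stands on C8. The ring oxygen links C8 and C9, and it stays bonded to both. C1 and O6 are the carbonyl carbon and oxygen of the aldehyde, and the acetoxymethyl group stands on C1.

Now I commit to the bond changes. C8-C1 forms. C9-O6 forms. C8-C5 drops to a single bond. C2-C9 drops to a single bond. C5-C2 rises to a double bond. C1-O6 drops to a single bond. As drawn, from left to right, this step is a hetero-Diels-Alder reaction of a diene with a heterodienophile. The saddle point in question is endo, with acetoxymethyl as the reference group.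

Next, the geometry. The saddle point and the minima on both sides were optimised at B3LYP-D3(BJ)/def2-SVP. That is the geometry's own level. Every other level here is a single point on those geometries. So I have three questions. What does going to each other level do to the barrier? How high is the barrier at each level? And what reaction energy goes with each? I leave them open and take them in that sequence.

I fix my reading of the energies now. Unless the sentence names something else, read every energy as electronic energy at B3LYP-D3(BJ)/def2-SVP in the gas phase and every barrier as measured from the separated molecules.

Shifts come first. I keep the basis set to begin with. Going from B3LYP-D3(BJ)/def2-SVP to B3LYP/def2-SVP//B3LYP-D3(BJ)/def2-SVP, in electronic energy in the gas phase, raises the barrier, counted from the separated molecules, by 10.5 kcal/mol. Next I change functional and basis set at once. Going from B3LYP-D3(BJ)/def2-SVP to PBE0-D3(BJ)/def2-TZVP//B3LYP-D3(BJ)/def2-SVP, in electronic energy in the gas phase, raises the barrier, counted from the separated molecules, by 1.2 kcal/mol. Then I change the functional again and stay on that basis set. Going from B3LYP-D3(BJ)/def2-SVP to ωB97X-D/def2-TZVP//B3LYP-D3(BJ)/def2-SVP, in electronic energy in the gas phase, raises the barrier, counted from the separated molecules, by 6.0 kcal/mol.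

Now the barriers themselves, in the same order. I begin where the geometry was found, and there the calculation gives a barrier of 19.9 kcal/mol in electronic energy above the separated molecules at B3LYP-D3(BJ)/def2-SVP in the gas phase. I write down a barrier of 30.4 kcal/mol in electronic energy above the separated molecules at B3LYP/def2-SVP//B3LYP-D3(BJ)/def2-SVP in the gas phase for the next one. After that comes a barrier of 21.1 kcal/mol in electronic energy above the separated molecules at PBE0-D3(BJ)/def2-TZVP//B3LYP-D3(BJ)/def2-SVP in the gas phase. One more level joins the row here, with a barrier of 20.9 kcal/mol in electronic energy above the separated molecules at ωB97X-D/def2-SVP//B3LYP-D3(BJ)/def2-SVP in the gas phase. The row closes with a barrier of 25.9 kcal/mol in electronic energy above the separated molecules at ωB97X-D/def2-TZVP//B3LYP-D3(BJ)/def2-SVP in the gas phase.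

That leaves the third question, and I keep the same order for it. I start from the geometry's own level, with a reaction energy that comes to 5.6 kcal/mol in electronic energy between the separate, relaxed molecules of the two sides at B3LYP-D3(BJ)/def2-SVP in the gas phase. Beside it I set a reaction energy that comes to 16.4 kcal/mol in electronic energy between the separate, relaxed molecules of the two sides at B3LYP/def2-SVP//B3LYP-D3(BJ)/def2-SVP in the gas phase. Then I note a reaction energy that comes to 3.5 kcal/mol in electronic energy between the separate, relaxed molecules of the two sides at PBE0-D3(BJ)/def2-TZVP//B3LYP-D3(BJ)/def2-SVP in the gas phase. The next entry is a reaction energy that comes to 1.5 kcal/mol in electronic energy between the separate, relaxed molecules of the two sides at ωB97X-D/def2-SVP//B3LYP-D3(BJ)/def2-SVP in the gas phase. I finish with a reaction energy that comes to 7.1 kcal/mol in electronic energy between the separate, relaxed molecules of the two sides at ωB97X-D/def2-TZVP//B3LYP-D3(BJ)/def2-SVP in the gas phase.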